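`C[C:4]1=[C:3](C(F)(F)F)[C@H:8]2[O:2][C:5](=O)[C@:10]1(Cl)[CH:7]=[CH:1]2`

A chlorine atom on C10, a methyl group on C4 and a trifluoromethyl group on C3 are the substituents on the reacting framework of `C[C:4]1=[C:3](C(F)(F)F)[C@H:8]2[O:2][C:5](=O)[C@:10]1(Cl)[CH:7]=[CH:1]2>>O=[C:5]=[O:2].C[c:4]1[c:10](Cl)[cH:7][cH:1][cH:8][c:3]1C(F)(F)F`. The step drawn here, read from left to right, is a retro-Diels-Alder loss of carbon dioxide from the bicyclic adduct of a 2-pyrone and an alkyne. The reactant `C[C:4]1=[C:3](C(F)(F)F)[C@@H:8]2[CH:1]=[CH:7][C@@:10]1(Cl)[C:5](=O)[O:2]2` is a bicycle with C8 and C10 as its bridgeheads, and three bridges join them. C3 and C4, doubly bonded to each other, form one bridge, with C3 attached to C8 and C4 attached to C10. C1 and C7, also doubly bonded to each other, form a second bridge, with C1 attached to C8 and C7 attached to C10. The third bridge is a lactone link: O2 is attached to C8, C5 is attached to C10, and C5 bears a carbonyl oxygen. C8 carries one hydrogen, and C10 carries the chlorine and no hydrogen. In the step, C10-C5 and C8-O2 break, and O2 and C5 leave as `O=[C:5]=[O:2]`, in which O2-C5 rises to a double bond. The six carbons C1, C7, C10, C4, C3 and C8 make up the benzene ring of `C[c:4]1[c:10](Cl)[cH:7][cH:1][cH:8][c:3]1C(F)(F)F`. In that ring, C10-C7, C10-C4, C1-C8 and C8-C3 gain double-bond character, and C4-C3 and C7-C1, drawn double in the reactant, become ring bonds. As its zero a barrier has the reactant at its lowest located minimum; one level serves throughout, B3LYP-D3(BJ)/def2-SVP, and the energies are electronic; no structure was relaxed in a solvent model: each such model acts on the gas-phase geometries as they are. The barrier of this step is 14.0 kcal/mol in the gas phase, 13.7 kcal/mol in a conductor-like polarizable continuum model of acetonitrile; the shift with the change of medium is -0.3 kcal/mol. Looking at all 367 counted steps of this class, the shift of the barrier has -1.0 kcal/mol as its median and -1.8 kcal/mol to -0.2 kcal/mol as the span of eight in ten; this step is one of the counted; it lies within that span. Should a further step of the class come up, take 1.0 kcal/mol off the value in the gas phase, and the result estimates that step's barrier in the conductor-like model of acetonitrile; that estimate has a margin of 0.8 kcal/mol (so far does the span reach from its median); the margin is on the shift alone, not on how true the continuum model is; with 0.8 kcal/mol of margin on 1.0 kcal/mol, eight cases of ten share the sign of the shift, while its size runs from -1.8 kcal/mol to -0.2 kcal/mol. For the step at hand, 14.0 kcal/mol less 1.0 kcal/mol gives 13.0 kcal/mol, beside 13.7 kcal/mol computed in the conductor-like model of acetonitrile, and that leaves 0.7 kcal/mol, inside the margin; with nothing taken off the gap would be 0.3 kcal/mol: on this step the rule does worse than leaving the barrier as it is.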